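When `O=[C:8]=[CH:9]Br` meets `[O:4]=[CH:5]c1ccc(F)cc1`, how far apart do the barriers to the cis and the trans lactone lie?

Anyone planning this ring closure starts by drawing it. The ketene carries a bromine and a hydrogen on C9, and its central carbon C8 is double-bonded to C9 and to its own oxygen. The aldehyde brings C5, which bears the fluorophenyl ring, and its oxygen O4. C9-C5 forms and C8-O4 forms. C9-C8 drops to a single bond, and C5-O4 drops to a single bond as well. The product is a four-membered ring with the ester group built into it and the bromine still in place.

Written out with labels, the cis path is `O=[C:8]=[CH:9]Br.Fc1ccc([CH:5]=[O:4])cc1>>O=[C:8]1[C@@H:9](Br)[C@@H:5](c2ccc(F)cc2)[O:4]1` and the trans path is `O=[C:8]=[CH:9]Br.Fc1ccc([CH:5]=[O:4])cc1>>O=[C:8]1[C@H:9](Br)[C@@H:5](c2ccc(F)cc2)[O:4]1`. Both paths make and change the very same bonds. They part at C9, where the configuration gives the cis lactone `O=C1O[C@H](c2ccc(F)cc2)[C@@H]1Br` on one path and the trans lactone `O=C1O[C@H](c2ccc(F)cc2)[C@H]1Br` on the other. This fork leaves three things open. Which of the two new bonds has come further at each transition state? How high is each barrier? And where do the two transition states differ?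

The charges are IAO charges and the bond orders are of Wiberg's kind, in the IAO basis, at B3LYP-D3(BJ)/def2-SVP. Start with the cis path and its two new bonds. C8-O4 is further along than C9-C5 at the transition state of the cis lactone path. Now the trans path, with the same pair of bonds in view. At the transition state of the trans lactone path, C9-C5 is less advanced than C8-O4.

Next comes the height of each path. Unless something else is named, an energy here is an electronic energy at ωB97M-V/def2-TZVP on geometries from B3LYP-D3(BJ)/def2-SVP in the gas phase, and a barrier is counted from the separated molecules. Both paths start from the same two molecules, and their barriers can stand side by side. In the calculation, going from the trans lactone path to the cis lactone path raises the barrier in electronic energy above the separated molecules at ωB97M-V/def2-TZVP//B3LYP-D3(BJ)/def2-SVP in the gas phase by 3.1 kcal/mol, from 17.0 kcal/mol to 20.1 kcal/mol. The trans lactone path is favoured over the cis lactone path, of the paths computed. A second pair of barriers stands beside these: the barrier in electronic energy above the separated molecules at B3LYP-D3(BJ)/def2-SVP in the gas phase on the cis lactone path, 13.9 kcal/mol, is higher than that on the trans lactone path, 10.5 kcal/mol. For the two products, the reaction energy in electronic energy between the separate, relaxed molecules of the two sides at ωB97M-V/def2-TZVP//B3LYP-D3(BJ)/def2-SVP in the gas phase on the trans lactone path, -32.7 kcal/mol, and that on the cis lactone path, -32.2 kcal/mol, are about the same.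

That leaves the transition states themselves. Some features are shared: the two paths are about the same in the share of its change in bond order that C9-C5 has made and the charge on C8, all at the transition state. Where, then, do they part? Start with C8-O4, the bond between the central carbon of the ketene and the aldehyde oxygen. The share of its change in bond order that C8-O4 has made at the transition state of the trans lactone path, 57%, is larger than that at the transition state of the cis lactone path, 51%. Then comes the aldehyde carbon, C5. The charge on C5 at the transition state of the cis lactone path, 0.21 e, is more positive than that at the transition state of the trans lactone path, 0.18 e. The bromine-bearing carbon, C9, shows a charge of -0.38 e on C9 at the transition state of the cis lactone path and a charge of -0.40 e on C9 at the transition state of the trans lactone path. The aldehyde oxygen O4 remains. The charge on O4 at the transition state of the trans lactone path, -0.31 e, is more positive than that at the transition state of the cis lactone path, -0.37 e.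

Does the charge on O4 go along with the barrier in this pair?

In this pair the lower barrier in electronic energy above the separated molecules at ωB97M-V/def2-TZVP//B3LYP-D3(BJ)/def2-SVP in the gas phase goes with the less negative charge on O4 at the transition state.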